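Question: for the cycloaddition `Cl/[CH:7]=[CH:3]\[CH:5]=[CH2:9].CNC(=O)[CH:1]=[CH2:8]>>CNC(=O)[C@@H:1]1[CH2:9][CH:5]=[CH:3][C@@H:7](Cl)[CH2:8]1`, how high is the barrier at each of the levels applied to it, and how does each differ from the level of the geometry?

At the saddle point the reacting atoms C1, C8, C7, C3, C5 and C9 form a ring of six atoms, with the shape endo and the diene part s-cis. The diene `[CH2:9]=[CH:5]/[CH:3]=[CH:7]\Cl` brings four of these atoms, the chain C7, C3, C5, C9, and chlorine stands on C7. The alkene `[CH2:8]=[CH:1]C(=O)NC` brings C1 and C8, and the methylamide group stands on C1. Two bonds form: C9-C1 is a new bond, and C7-C8 is a new bond. Inside the diene, C9-C5 drops to a single bond, C3-C7 drops to a single bond, and C5-C3 rises to a double bond. In the alkene, C1-C8 drops to a single bond. The product `CNC(=O)[C@@H:1]1[CH2:9][CH:5]=[CH:3][C@@H:7](Cl)[CH2:8]1` is a cyclohexene that carries the amide group on C1 and chlorine on C7.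

The saddle point and the minima on both sides were optimised at B3LYP-D3(BJ)/def2-SVP in the gas phase; every other level is a single point on those structures. What does each level make of the barrier, and what of the reaction energy? As a convention, energies are given in electronic energy at B3LYP-D3(BJ)/def2-SVP in the gas phase, unless something else is named, and a barrier is counted from the separated molecules.

The level of the geometry yields a barrier of 16.0 kcal/mol in electronic energy above the separated molecules at B3LYP-D3(BJ)/def2-SVP in the gas phase. Keeping the name and changing the basis set, one obtains a barrier of 20.4 kcal/mol in electronic energy above the separated molecules at B3LYP-D3(BJ)/def2-TZVP//B3LYP-D3(BJ)/def2-SVP in the gas phase. Next comes a barrier of 14.5 kcal/mol in electronic energy above the separated molecules at PBE0-D3(BJ)/def2-SVP//B3LYP-D3(BJ)/def2-SVP in the gas phase. Its partner is a barrier of 18.1 kcal/mol in electronic energy above the separated molecules at PBE0-D3(BJ)/def2-TZVP//B3LYP-D3(BJ)/def2-SVP in the gas phase. The remaining level returns a barrier of 25.0 kcal/mol in electronic energy above the separated molecules at ωB97X-D/def2-TZVP//B3LYP-D3(BJ)/def2-SVP in the gas phase.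

Now the reaction energies, in the same order. The geometry's own level has a reaction energy of -48.0 kcal/mol in electronic energy between the separate, relaxed molecules of the two sides at B3LYP-D3(BJ)/def2-SVP in the gas phase. Then comes a reaction energy of -40.9 kcal/mol in electronic energy between the separate, relaxed molecules of the two sides at B3LYP-D3(BJ)/def2-TZVP//B3LYP-D3(BJ)/def2-SVP in the gas phase. The third level has a reaction energy of -57.6 kcal/mol in electronic energy between the separate, relaxed molecules of the two sides at PBE0-D3(BJ)/def2-SVP//B3LYP-D3(BJ)/def2-SVP in the gas phase. The fourth entry is a reaction energy of -51.7 kcal/mol in electronic energy between the separate, relaxed molecules of the two sides at PBE0-D3(BJ)/def2-TZVP//B3LYP-D3(BJ)/def2-SVP in the gas phase. The calculation closes this series with a reaction energy of -48.3 kcal/mol in electronic energy between the separate, relaxed molecules of the two sides at ωB97X-D/def2-TZVP//B3LYP-D3(BJ)/def2-SVP in the gas phase.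

Which way, and by how much, is the barrier shifted at each level? Set against B3LYP-D3(BJ)/def2-SVP, B3LYP-D3(BJ)/def2-TZVP//B3LYP-D3(BJ)/def2-SVP raises the barrier, counted from the separated molecules, by 4.5 kcal/mol, both in electronic energy in the gas phase. Set against B3LYP-D3(BJ)/def2-SVP, PBE0-D3(BJ)/def2-SVP//B3LYP-D3(BJ)/def2-SVP lowers the barrier, counted from the separated molecules, by 1.5 kcal/mol, both in electronic energy in the gas phase. Set against B3LYP-D3(BJ)/def2-SVP, PBE0-D3(BJ)/def2-TZVP//B3LYP-D3(BJ)/def2-SVP raises the barrier, counted from the separated molecules, by 2.1 kcal/mol, both in electronic energy in the gas phase. Set against B3LYP-D3(BJ)/def2-SVP, ωB97X-D/def2-TZVP//B3LYP-D3(BJ)/def2-SVP raises the barrier, counted from the separated molecules, by 9.0 kcal/mol, both in electronic energy in the gas phase.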